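A: Both paths share one start, one end and one set of labelled atoms: `Fc1cccc(C[N+:4]([B-:6](F)(F)[CH2:5][CH:8]=[CH2:1])=[CH2:3])c1>>Fc1cccc(C[N:4]([B:6](F)F)[CH2:3][CH2:1][CH:8]=[CH2:5])c1`.

B: Read the left side for me.

A: N4 carries the fluorobenzyl group, a double bond to the methylene carbon C3, and a bond to B6. B6 holds two fluorines and the allyl chain, which runs C5, C8, C1. C5 is the carbon on boron and C1 is the terminal carbon of the chain.

B: And the right side, `C=CCCN(Cc1cccc(F)c1)B(F)F`?

A: C1-C3 forms and C5-B6 breaks, in the same step. C8-C5 rises to a double bond. C1-C8 drops to a single bond, and N4-C3 drops to a single bond. So the chain reaches C3 through C1 and leaves boron at C5. B6 ends with three bonds, one to N4 and two to fluorine.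

B: Each path makes and breaks those same bonds, then. Where is the fork?

A: In the name of the path. On each path the reacting atoms form a ring of six atoms: C1, C8, C5, B6, N4 and C3. At the saddle point of the allyl shift over the chair they lie roughly as in the chair form of cyclohexane. At the saddle point of the allyl shift over the boat they lie roughly as in the boat form.

B: That leaves two open questions. How high does each saddle point stand above the common start? And how far has each path taken the bonds that change?

A: Take the heights. For the energies, what follows is electronic energy at ωB97M-V/def2-TZVP on geometries from B3LYP-D3(BJ)/def2-SVP in the gas phase, with each barrier counted from the reactant at its lowest located minimum, wherever nothing else is named. From the allyl shift over the boat path to the allyl shift over the chair path the barrier in electronic energy above the reactant at its lowest located minimum at ωB97M-V/def2-TZVP//B3LYP-D3(BJ)/def2-SVP in the gas phase goes down by 7.8 kcal/mol, from 17.0 kcal/mol to 9.2 kcal/mol.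

B: What does the calculation make of that pair?

A: The allyl shift over the chair path is favoured over the allyl shift over the boat path, of the paths computed.

B: Now the ends of the two paths. What energy does each reach at the product?

A: For the whole step, the reaction energy in electronic energy between the reactant and the product, each at its lowest located minimum at ωB97M-V/def2-TZVP//B3LYP-D3(BJ)/def2-SVP in the gas phase on the allyl shift over the boat path, -23.7 kcal/mol, is higher than that on the allyl shift over the chair path, -24.9 kcal/mol.

B: Back to the saddle points, then. What do the bonds and atoms look like there?

A: One definition comes in here: charges are IAO charges and bond orders are Wiberg bond orders in the IAO basis, at B3LYP-D3(BJ)/def2-SVP.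

B: The drawn reactant has formal charges on N4 and B6, and the drawn product has none. What of the new bond and the computed charges in the ring?

A: Set side by side, the two paths are about the same in the share of its change in bond order that C1-C3 has made, the charge on C1, the charge on C5, the charge on B6 and the charge on C3, all at the transition state.

B: Then the bond that breaks. How far has C5-B6 gone on each path?

A: The share of its change in bond order that C5-B6 has made at the transition state of the allyl shift over the chair path, 29%, is smaller than that at the transition state of the allyl shift over the boat path, 37%.

B: One check remains. How do the two barriers read at the level used for the geometries?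

A: There, the barrier in electronic energy above the reactant at its lowest located minimum at B3LYP-D3(BJ)/def2-SVP in the gas phase on the allyl shift over the boat path, 12.0 kcal/mol, is higher than that on the allyl shift over the chair path, 5.1 kcal/mol.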